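As a bench chemist I start with what sits on the reacting atoms of `C[N+:7](=[CH2:8])[N-:5]C(=O)C(F)(F)F` and `COC(=O)C[C:3]#[CH:1]`. N5 carries the trifluoroacetyl group and a formal negative charge. Its neighbour N7 carries a methyl group and the positive charge, and N7 is double-bonded to C8, a plain methylene end. On the other partner, C1 is the bare end of the triple bond with its one hydrogen, and C3 carries the methylene arm of the methyl ester.

Two new bonds have to form, and the partners can meet two ways round. The first way is the substituted carbon at nitrogen path, `C[N+:7](=[CH2:8])[N-:5]C(=O)C(F)(F)F.COC(=O)C[C:3]#[CH:1]>>COC(=O)C[C:3]1=[CH:1][CH2:8][N:7](C)[N:5]1C(=O)C(F)(F)F`, where C8-C1 and N5-C3 form. The ester arm ends up on the carbon bonded to N5. The second way is the substituted carbon at carbon path, `C[N+:7](=[CH2:8])[N-:5]C(=O)C(F)(F)F.COC(=O)C[C:3]#[CH:1]>>COC(=O)C[C:3]1=[CH:1][N:5](C(=O)C(F)(F)F)[N:7](C)[CH2:8]1`, where C8-C3 and N5-C1 form. There the arm ends up on the carbon bonded to C8. On both paths C8-N7 drops to a single bond and C1-C3 drops from a triple to a double bond.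

The forecaster reasoned that orbital matching alone would pair C8 with C1. The forecaster argued that the trifluoroacetyl group on N5 would press on the ester arm if C3 bonded to N5. A bare C1 on N5 should cost nothing. The plain methylene C8 should take C3 easily. The forecaster thought that positive charge developing on the triple bond should sit well on C3. The forecaster judged that these points would outweigh the orbital pairing. The forecaster expected that the substituted carbon at carbon path would have the lower barrier, and it guessed a definite gap between the two.

Unless the sentence names something else, read every energy as electronic energy at ωB97M-V/def2-TZVP on geometries from B3LYP-D3(BJ)/def2-SVP in the gas phase and every barrier as measured from the separated molecules. The blind forecast that the substituted carbon at carbon path would have the lower barrier does not hold: the barrier in electronic energy above the separated molecules at ωB97M-V/def2-TZVP//B3LYP-D3(BJ)/def2-SVP in the gas phase on the substituted carbon at carbon path, 10.3 kcal/mol, is higher than that on the substituted carbon at nitrogen path, 8.7 kcal/mol. On the size of the gap, the blind forecast of 3.0 kcal/mol for the gap by which the substituted carbon at carbon path would lie below the other, both barriers taken in electronic energy above the separated molecules at ωB97M-V/def2-TZVP//B3LYP-D3(BJ)/def2-SVP in the gas phase, came out 4.6 kcal/mol too large.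

Now for the geometry of each saddle point, starting with the substituted carbon at nitrogen path. The optimised structure shows 2.06 Å for C8-C1 and 2.49 Å for N5-C3 at the transition state of the substituted carbon at nitrogen path. By bond order is meant the Wiberg bond order in the IAO basis, at B3LYP-D3(BJ)/def2-SVP. Read that way, C8-C1 stands at 39% of its change in bond order at the transition state of the substituted carbon at nitrogen path, and N5-C3 stands at 18% of its change in bond order. C8-C1 is further along than N5-C3 at the transition state of the substituted carbon at nitrogen path.

The same questions go to the substituted carbon at carbon path. Its optimised structure has 2.20 Å for C8-C3 and 2.28 Å for N5-C1 at the transition state of the substituted carbon at carbon path. On the bond orders, C8-C3 stands at 32% of its change in bond order, and N5-C1 stands at 24% of its change in bond order. The transition state is early in both paths.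

Setting the two paths side by side, the barrier in electronic energy above the separated molecules at ωB97M-V/def2-TZVP//B3LYP-D3(BJ)/def2-SVP in the gas phase of the substituted carbon at nitrogen path lies 1.6 kcal/mol below that of the substituted carbon at carbon path. The substituted carbon at nitrogen path is favoured over the substituted carbon at carbon path, of the paths computed.

Each path ends at its own ring, `COC(=O)CC1=CCN(C)N1C(=O)C(F)(F)F` on one and `COC(=O)CC1=CN(C(=O)C(F)(F)F)N(C)C1` on the other. For these two products, the reaction energy in electronic energy between the separate, relaxed molecules of the two sides at ωB97M-V/def2-TZVP//B3LYP-D3(BJ)/def2-SVP in the gas phase on the substituted carbon at carbon path, -60.7 kcal/mol, is higher than that on the substituted carbon at nitrogen path, -62.2 kcal/mol.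

One last check goes to the method used for the geometries, where the barrier in electronic energy above the separated molecules at B3LYP-D3(BJ)/def2-SVP in the gas phase on the substituted carbon at carbon path, 3.7 kcal/mol, is higher than that on the substituted carbon at nitrogen path, 0.7 kcal/mol.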